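As drawn in `c1ccc([CH:8]=[N+:9]=[N-:4])cc1.FC(F)[C:2]#[CH:6]>>FC(F)[C:2]1=[CH:6][C@@H:8](c2ccccc2)[N:9]=[N:4]1`, a phenyl ring and one hydrogen sit on C8, a difluoromethyl group sits on C2, one carbon of the triple bond, and one hydrogen sits on C6, the other carbon of that bond. The left-hand molecule is a diazo compound: C8 is double-bonded to N9, which bears a formal positive charge, and N9 is double-bonded to the terminal nitrogen N4, which bears a formal negative charge. The right-hand molecule is an alkyne whose triple bond joins C2 and C6, with C6 at the end of the chain. Two bonds form between the molecules: C8-C6 joins the diazo carbon to the hydrogen-bearing alkyne carbon, and N4-C2 joins the terminal nitrogen to the carbon with the difluoromethyl group. In the same step C8-N9 drops to a single bond and C6-C2 goes from triple to double. The product contains a new five-membered ring of C8, N9, N4, C2 and C6, in which C8 is now a saturated ring carbon and a stereocentre, and the formal charges on N9 and N4 are gone.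

The numbers of 48 reactions of our own computing, each, as drawn, a 1,3-dipolar cycloaddition of a diazo compound to an alkyne, stand together on a card (a summary in numbers, counted over reactions of one class) of this reaction's class; all of them pair a diazo compound with a terminal alkyne; for each the path counted is the one that bonds the substituted carbon of the alkyne to the nitrogen end of the dipole. Among the card's reactions the group on the diazo carbon and the group on the triple bond change; that is all in which they differ as drawn. Measured from the separated molecules, every barrier here is an electronic energy at ωB97M-V/def2-TZVP//B3LYP-D3(BJ)/def2-SVP in the gas phase. The card's barriers: median 15.1 kcal/mol; eight in ten from 11.1 kcal/mol to 18.4 kcal/mol. Tried on its own members, each left out in turn, the median of the others misses the calculated barrier by 2.2 kcal/mol on the mean; 44% of these estimates lie within two kcal/mol. The card's estimate for this reaction, made without it, comes to 15.2 kcal/mol. For this reaction the calculation gives a barrier of 12.4 kcal/mol. Of the card's barriers eight in ten fill a range, and this one lies inside it. At 2.8 kcal/mol too high, the estimate's miss is larger than the card's mean error of 2.2 kcal/mol. At the saddle point, C8-C6 spans 2.15 Å to 2.25 Å over the card's middle eight tenths, is estimated at 2.21 Å and calculated at 2.22 Å; N4-C2 spans 2.30 Å to 2.54 Å over the card's middle eight tenths, is estimated at 2.39 Å and calculated at 2.32 Å.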